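Question: which bonds change, and between which atoms, in the step `O=[C:2]=[CH:1]Cl.C1[CH:3]=[CH:7]1>>O=[C:2]1[C@@H:1](Cl)[C@@H:7]2C[C@H:3]12`?

As drawn, from left to right, this step is a [2+2] cycloaddition of a ketene with an alkene to a cyclobutanone.

In `O=[C:2]=[CH:1]Cl`, C1 carries a chlorine atom and a hydrogen atom and is doubly bonded to C2, the central carbon of the ketene, which is in turn doubly bonded to oxygen. `[CH:7]1=[CH:3]C1` is cyclopropene: a three-membered ring in which C3 and C7, each with one hydrogen, share the double bond and a methylene carbon bridges them. Two bonds form: C1-C7 and C2-C3. C1-C2 drops to a single bond, and C3-C7 drops to a single bond. The product `O=[C:2]1[C@@H:1](Cl)[C@@H:7]2C[C@H:3]12` is a four-membered ring of C1, C2, C3 and C7, with the carbonyl group at C2 and the chlorine on C1, and it shares C3-C7 with the three-membered ring.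

The level is B3LYP-D3(BJ)/def2-SVP throughout, and the kind of energy is electronic; the geometries are those optimised in the gas phase, and a solvent model enters by single-point energies on them; every barrier is taken from the separated molecules. From the gas phase to a conductor-like polarizable continuum model of acetonitrile this step's barrier goes from 9.0 kcal/mol to 6.1 kcal/mol, a shift of -2.9 kcal/mol with the change of medium. Looking at all 72 counted steps of this class, the median shift of the barrier is -3.5 kcal/mol; eight of ten lie between -5.8 kcal/mol and -1.8 kcal/mol; this step belongs to those counted and lies within that span. Turning to a further step of this class, the barrier in the gas phase less 3.5 kcal/mol serves as the estimate of the one in the conductor-like model of acetonitrile; that estimate has a margin of 2.3 kcal/mol, the span's greatest distance from the median; such a margin leaves the continuum model's own error aside; at 2.3 kcal/mol the margin is over half of the median's 3.5 kcal/mol: the rule says which way the barrier shifts rather than how far. This step's barrier by the rule is 9.0 kcal/mol less 3.5 kcal/mol, which is 5.5 kcal/mol, and the calculation in the conductor-like model of acetonitrile has 6.1 kcal/mol, a distance of 0.6 kcal/mol, inside the margin; the barrier in the gas phase, left as it is, lies 2.9 kcal/mol from the value computed in the conductor-like model of acetonitrile.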